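`CC(=O)N(C)[C:5]1=[C:8](C)[CH2:1]O[CH2:9]1>>CC(=O)N(C)[c:5]1[c:8](C)[cH:1]o[cH:9]1.[H][H]`

`COC(=O)c1ccc([C:5]2=[C:8](C)[CH2:1]O[CH2:9]2)cc1>>COC(=O)c1ccc(-[c:5]2[c:8](C)[cH:1]o[cH:9]2)cc1.[H][H]`

The two reactions drawn here belong to one class: read from left to right, each is a loss of dihydrogen from a five-membered ring (a 1,4-elimination across the ring).

One group on C5 is the single change between the two structures: the acetyl(methyl)amino member bears an acetyl(methyl)amino group there, joined through its nitrogen, and the 4-(methoxycarbonyl)phenyl member bears a 4-(methoxycarbonyl)phenyl group, a benzene ring with a methyl ester on the carbon opposite its link to C5. Apart from that group, each reactant is the same dihydrofuran. Its ring runs from the oxygen to C1, on to C8 and C5, then to C9 and back to the oxygen. C8 and C5 share the ring's carbon-carbon double bond, and C8 holds a methyl group. C1 and C9 are the two methylene carbons joined to the oxygen; H1 is bonded to C1 and H9 to C9.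

In both members, H1-C1 and C9-H9 break and H1-H9 forms. Within the ring, C1-C8 and C5-C9 rise to double bonds, and C8-C5 drops to a single bond. The changed group stands on neither carbon that gives up a hydrogen: its atom, C5, is bonded directly to C9, which loses H9, and is separated from C1 by C8. The products are dihydrogen, made from H1 and H9, and a furan that holds the methyl group on C8 and the varied group on the neighbouring C5, with one hydrogen left on each of C1 and C9.

Both media are asked on one set of geometries, optimised in the gas phase; the barriers are told in electronic energy, all of them at B3LYP-D3(BJ)/def2-SVP; which barrier is the lower is said only for gaps over 1.0 kcal/mol; both members' barriers are counted from the reactant at its lowest located minimum.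

The barriers in the gas phase are 52.0 kcal/mol for the acetyl(methyl)amino member and 51.1 kcal/mol for the 4-(methoxycarbonyl)phenyl member; with 0.9 kcal/mol between the two, the barriers are too close to call.

For the acetyl(methyl)amino member the barrier in a conductor-like polarizable continuum model of acetonitrile is 52.5 kcal/mol, for the 4-(methoxycarbonyl)phenyl member it is 51.3 kcal/mol; the 4-(methoxycarbonyl)phenyl member's is the lower by 1.2 kcal/mol.

Set against the gas phase, the conductor-like model of acetonitrile moves the acetyl(methyl)amino member's barrier by +0.5 kcal/mol and the 4-(methoxycarbonyl)phenyl member's by +0.2 kcal/mol; the gap, the 4-(methoxycarbonyl)phenyl member's barrier less the acetyl(methyl)amino member's, goes from -0.9 kcal/mol to -1.2 kcal/mol: a move of 0.3 kcal/mol.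

Across 213 counted pairs of 178 reactions in this class, by size, the median move is 0.6 kcal/mol for a barrier and 0.1 kcal/mol for a gap, and eight gaps of ten move by 0.2 kcal/mol or less; of the 60 pairs whose gap is called in the gas phase, the order is kept in the conductor-like model of acetonitrile by 53, turned round by none and too close to call for 7; this pair is among those counted.

As for a further pair of this class, what the gap is in the gas phase serves as the estimate in the conductor-like model of acetonitrile, and 0.2 kcal/mol is what eight of ten keep within; the barriers themselves move at least twice as far: 0.6 kcal/mol in the median against 0.1 kcal/mol; these numbers leave aside how near the continuum model comes to the truth.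

Here the gap moves by 0.3 kcal/mol and so lies beyond the 0.2 kcal/mol that eight of ten keep; too close to call in the gas phase, the pair's order is called in the conductor-like model of acetonitrile: the 4-(methoxycarbonyl)phenyl member has the lower barrier.

How often such an estimate holds was counted on some computed cases of the class; for further cases it may hold less often.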